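Which bonds have to be made and broken in `F/[CH:9]=[CH:2]/COC/[CH:7]=[CH:5]/[CH:3]=[CH2:4]>>F[C@@H:9]1[CH2:4][CH:3]=[CH:5][C@H:7]2COC[C@H:2]21`? The step drawn here, read from left to right, is an intramolecular Diels-Alder reaction.

Two bonds form, C4-C9 and C7-C2. No link between two atoms is broken outright. C4-C3 drops to a single bond, C5-C7 drops to a single bond, C9-C2 drops to a single bond, and C3-C5 rises to a double bond.

Now take the two molecules in turn. The reactant is one open-chain ether, with its oxygen between two methylene groups. One methylene group is attached to C7, an end of the diene that runs C7, C5, C3, C4; the other end, C4, is a terminal methylene. The second methylene group is attached to C2, which is doubly bonded to C9. C9 carries the fluorine and one hydrogen. As drawn, the fluorine and the methylene group on C2 are trans across their double bond, and C3 and the methylene group on C7 are trans across theirs.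

The product is a bicyclic ether. Its six-membered carbocycle runs C9, C4, C3, C5, C7, C2. Its five-membered ring runs from C7 through methylene, oxygen and methylene to C2, and the two rings share C7-C2. C9, C7 and C2 are each drawn as a stereocentre.

Each reaction energy is taken between the reactant and the product, each at its lowest located minimum; only the level of the energy changes: the geometries are those of B3LYP-D3(BJ)/def2-SVP; the energies are electronic, in the gas phase. This step's reaction energy is -39.2 kcal/mol at B3LYP-D3(BJ)/def2-SVP and -42.7 kcal/mol at ωB97M-V/def2-TZVP: the reaction energy shifts by -3.5 kcal/mol. For this class (360 counted steps), shifts run from -4.9 kcal/mol to -2.0 kcal/mol in eight cases of ten, with a median of -3.7 kcal/mol; among those counted, this step lies inside that span. For a further step of this class, take 3.7 kcal/mol off the value at B3LYP-D3(BJ)/def2-SVP, and the result estimates its reaction energy at ωB97M-V/def2-TZVP, with a margin of 1.7 kcal/mol, that span's farthest reach from its median; the margin tells how well the one level can stand in for the other in this class, not how accurate either is. For this step the rule yields -39.2 kcal/mol less 3.7 kcal/mol, that is -42.9 kcal/mol; the calculation at ωB97M-V/def2-TZVP has -42.7 kcal/mol; 0.2 kcal/mol apart, inside the margin.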